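Which bonds change in the step `CC[S@@:2]([CH2:1][CH:3]=[CH2:9])=[O:5]>>CC[S:2][O:5][CH2:9][CH:3]=[CH2:1]`, which takes a sulfoxide to a sulfenate ester, and how high is its barrier?

The ring in which the bonds change holds five atoms at the saddle point: S2, C1, C3, C9 and O5. Its members can be read off the reactant. S2 carries the ethyl group, O5 and the allyl chain, which it holds through C1. From C1 the chain runs to C3 and on to the methylene end C9, with the double bond between C3 and C9. O5 is bonded to S2 alone, and C9 and O5 are the two atoms that have to meet. In the product O5 stands between S2 and C9, and the double bond lies between C1 and C3. The allyl chain was tied to sulfur through C1 and is now tied to oxygen through C9.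

Five bonds are involved, all in the same step. C9-O5 forms, the one new bond of the reaction. C1-S2 breaks, the one bond lost. Along the chain, C3-C1 rises to a double bond and C9-C3 drops to a single bond. S2-O5 drops to a single bond as well. Sulfur has three neighbours in the reactant and two in the product, the ethyl carbon and O5, and the stereocentre drawn at S2 is gone in the product. The ethyl group stays on S2 with its bonds unchanged. C3, the middle carbon of the chain, keeps C1 and C9 as neighbours and gains no new partner.

What remains is the height of the barrier at this one saddle point.

Each number in a solvent rests on single points at the gas-phase geometries, in electronic energy at B3LYP-D3(BJ)/def2-SVP, and is set against the gas phase; the barrier is counted from the minimum at the reactant end of the path; up to 0.5 kcal/mol counts as about the same. The calculation finds a barrier of 13.1 kcal/mol in the gas phase for this rearrangement. With the conductor-like model, acetonitrile raises the barrier by 3.1 kcal/mol; toluene raises it by 1.6 kcal/mol. With SMD, acetonitrile raises the barrier by 2.2 kcal/mol; toluene raises it by 0.8 kcal/mol. The two continuum models part most for acetonitrile: SMD gives a barrier 0.9 kcal/mol lower than the conductor-like model. The charges are IAO charges.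

The labelled atoms are S2, O5, C1, C3 and C9 as drawn: at them C9-O5 forms, C1-S2 breaks, C3-C1 rises to a double bond, and C9-C3 and S2-O5 each drop to a single bond. The labelled atoms bear 0.71 e less charge, whatever its sign, at the transition state than at the reactant end of the path. Take 100 steps computed alike whose labelled atoms bear over 0.10 e less charge, signs aside, at the transition state: acetonitrile in the conductor-like model lowers the barrier in 31 of them, leaves it about the same in 36 and raises it in 33; this step is among the 33 with the higher barrier; in SMD acetonitrile raises this step's barrier. On the same geometries the more reliable ωB97M-V/def2-TZVP gives this step a gas-phase barrier of 25.6 kcal/mol.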